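In `[CH:9]#[N+:8][S-:6].FC(F)(F)Oc1ccc([C:1]#[N:7])cc1>>FC(F)(F)Oc1ccc(-[c:1]2[s:6][n:8][cH:9][n:7]2)cc1`, C9 carries one hydrogen and N8 carries S6, while C1 carries a benzene ring whose para position holds a trifluoromethoxy group. The step drawn here, read from left to right, is a 1,3-dipolar cycloaddition of a nitrile sulfide to a nitrile.

The nitrile sulfide `[CH:9]#[N+:8][S-:6]` has three heavy atoms in a chain. C9 stands at one end, joined to N8 by a triple bond; N8 stands in the middle and bears a formal positive charge; S6 stands at the other end, bonded to N8 alone, and bears a formal negative charge. The two ends of this chain, C9 and S6, are the atoms that take up new bonds.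

The nitrile `[N:7]#[C:1]c1ccc(OC(F)(F)F)cc1` offers the two atoms of its cyano group. N7 is terminal and bears nothing beyond its triple bond to C1. C1 is bonded to N7 and to the benzene ring. The oxygen of the trifluoromethoxy group links a ring carbon para to the cyano group with a carbon that bears three fluorines, and that group carries no reacting atom.

Two bonds form, and none breaks. C9-N7 joins the hydrogen-bearing carbon to the cyano nitrogen, and S6-C1 joins the sulfur to the cyano carbon. The triple bonds C9-N8 and N7-C1 of the left side are ring bonds on the right, and each loses bond order. The carbon-hydrogen bond, the nitrogen-sulfur bond and the bond joining the cyano carbon to the benzene ring stand on both sides of the drawing.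

The product `FC(F)(F)Oc1ccc(-[c:1]2[n:7][cH:9][n:8][s:6]2)cc1` holds a new five-membered ring of C1, S6, N8, C9 and N7, and both formal charges are gone. C1 now bears S6, N7 and the benzene ring, and C9 bears N7, N8 and its hydrogen.

In this class two molecules meet at the saddle point; level, geometries and harmonic frequencies: B3LYP-D3(BJ)/def2-SVP; ideal gases, 298.15 K, 1 atm each; barriers count from the separated molecules. From electronic to Gibbs free energy a barrier adds three changes: zero-point energy, thermal enthalpy, and entropy times minus the temperature. 4.5 kcal/mol in electronic energy, 16.5 kcal/mol in free energy: a correction of +12.0 kcal/mol. By itself the entropy term is +11.4 kcal/mol: two molecules that moved freely are one unit at the saddle point, and that motion is now vibration. In the 30 reactions counted for this class the median correction is +12.6 kcal/mol, four in five from +11.7 kcal/mol to +13.9 kcal/mol; here it lies inside that range. Among these reactions a correction of +12.6 kcal/mol brought the electronic barrier to the one in free energy, within a margin of 1.3 kcal/mol, in at least four cases in five. For this reaction the sum is 17.1 kcal/mol, the computed barrier 16.5 kcal/mol: a gap of 0.6 kcal/mol, inside the margin.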